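Look first at what the drawing puts on the reacting carbons: `CO/[CH:6]=[CH:8]/[CH:7]=[CH2:5].O=C[C:2](Cl)=[CH2:3]>>CO[C@@H:6]1[CH:8]=[CH:7][CH2:5][CH2:3][C@:2]1(Cl)C=O`. Which groups do you find? C6 bears a methoxy group, and C5 is a bare methylene end. Between them lie C8 and C7. On the other molecule, C2 carries a chlorine and a formyl group, and C3 is a methylene end.

What has to change? C5-C3 is a new bond and C6-C2 is a new bond, and in the product a ring of six atoms stands closed. C5-C7 drops to a single bond, C8-C6 drops to a single bond and C3-C2 drops to a single bond, while C7-C8 rises to a double bond. As drawn, from left to right, this step is a Diels-Alder reaction.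

Where does the geometry come from? The saddle point and the minima on both sides were optimised at B3LYP-D3(BJ)/def2-SVP, and every other level you meet today is a single point on those geometries. At the saddle point the reacting atoms form a ring of six atoms, and the shape is endo.

So what is open? How far does the barrier differ from level to level? How high is it at each level? What does each level give for the reaction energy?

Unless the sentence names something else, read every energy as electronic energy at B3LYP-D3(BJ)/def2-SVP in the gas phase and every barrier as measured from the separated molecules. Take the level that shares its basis set with the geometry's own level. Going from B3LYP-D3(BJ)/def2-SVP to PBE0-D3(BJ)/def2-SVP//B3LYP-D3(BJ)/def2-SVP, in electronic energy in the gas phase, lowers the barrier, counted from the separated molecules, by 1.4 kcal/mol. Now the two levels that share another basis set. Going from B3LYP-D3(BJ)/def2-SVP to M06-2X/6-311+G(d,p)//B3LYP-D3(BJ)/def2-SVP, in electronic energy in the gas phase, raises the barrier, counted from the separated molecules, by 5.3 kcal/mol. Going from B3LYP-D3(BJ)/def2-SVP to ωB97X-D/6-311+G(d,p)//B3LYP-D3(BJ)/def2-SVP, in electronic energy in the gas phase, raises the barrier, counted from the separated molecules, by 6.5 kcal/mol.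

And how high is the barrier itself? Your starting point is the geometry's own level, with a barrier of 4.1 kcal/mol in electronic energy above the separated molecules at B3LYP-D3(BJ)/def2-SVP in the gas phase. In the same order, the next single point gives a barrier of 2.7 kcal/mol in electronic energy above the separated molecules at PBE0-D3(BJ)/def2-SVP//B3LYP-D3(BJ)/def2-SVP in the gas phase. Then comes a barrier of 9.4 kcal/mol in electronic energy above the separated molecules at M06-2X/6-311+G(d,p)//B3LYP-D3(BJ)/def2-SVP in the gas phase. The final level brings a barrier of 10.6 kcal/mol in electronic energy above the separated molecules at ωB97X-D/6-311+G(d,p)//B3LYP-D3(BJ)/def2-SVP in the gas phase.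

What about the two ends of the step? The geometry's own level has a reaction energy of -41.5 kcal/mol in electronic energy between the separate, relaxed molecules of the two sides at B3LYP-D3(BJ)/def2-SVP in the gas phase. The single point with the shared basis set gives a reaction energy of -50.5 kcal/mol in electronic energy between the separate, relaxed molecules of the two sides at PBE0-D3(BJ)/def2-SVP//B3LYP-D3(BJ)/def2-SVP in the gas phase. Next stands a reaction energy of -44.2 kcal/mol in electronic energy between the separate, relaxed molecules of the two sides at M06-2X/6-311+G(d,p)//B3LYP-D3(BJ)/def2-SVP in the gas phase. The final level brings a reaction energy of -43.4 kcal/mol in electronic energy between the separate, relaxed molecules of the two sides at ωB97X-D/6-311+G(d,p)//B3LYP-D3(BJ)/def2-SVP in the gas phase.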